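The ring of atoms in which the bonds change has six members at the saddle point, and its atoms can be picked out of this reaction: `C=C[C:8]([CH:4]=[CH2:1])=[O:2].C1C[CH:9]=[CH:3]O1>>C=C[C:8]1=[CH:4][CH2:1][C@H:9]2CCO[C@H:3]2[O:2]1`. As drawn, from left to right, this step is a hetero-Diels-Alder reaction of a heterodiene with an alkene.

The molecule on the left, `C=C[C:8](=[O:2])[CH:4]=[CH2:1]`, is divinyl ketone: a carbonyl group with a vinyl group on each side. One of those vinyl groups and the carbonyl make up the heterodiene, the chain O2, C8, C4, C1. The other vinyl group stays on C8 and comes through into the product unchanged. The partner, `[CH:9]1=[CH:3]OCC1`, is dihydrofuran, a five-membered ring holding one oxygen and one double bond, the one between C9 and C3. This double bond is the alkene of the reaction.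

Walk around the reacting atoms and see what each one carries. C1 is a bare methylene end with two hydrogens. C4 has one hydrogen and is joined to C8. C8 is the carbonyl carbon and carries the spare vinyl group. O2 is the carbonyl oxygen and carries nothing else. C3 has one hydrogen, and the ring oxygen of dihydrofuran sits directly on it. C9 has one hydrogen and a ring methylene next to it. The alkene therefore has an oxygen on one end and a carbon on the other.

Now the bond changes, read from the drawing. Two bonds form, and they join the two molecules: C1-C9 is a new bond, and O2-C3 is a new bond. C9-C3 drops to a single bond. C8-O2 drops to a single bond. C1-C4 drops to a single bond. C4-C8 rises to a double bond. The transition state on this path is the exo one.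

The product, `C=C[C:8]1=[CH:4][CH2:1][C@H:9]2CCO[C@H:3]2[O:2]1`, has a new oxygen ring running through O2, C8, C4, C1, C9 and C3, fused to the old five-membered ring along C9-C3. C3 now carries two oxygens, O2 and the ring oxygen, which makes it an acetal carbon. C9 and C3 are both drawn as stereocentres, each with one hydrogen. C8 keeps its vinyl group and now holds O2 by a single bond.

How far have C1-C9 and O2-C3 come at the saddle point, and where does that stand among steps of the same class?

At B3LYP-D3(BJ)/def2-SVP in the gas phase: electronic energies, counted from the complex of the two partners; a bond's progress is the share made of its change in Wiberg bond order between the path's two ends. 16.5 kcal/mol is the barrier, -27.6 kcal/mol the reaction energy. The saddle point in numbers: C1-C9 2.06 Å (bond order 0.45) and O2-C3 2.32 Å (bond order 0.19). The 165 steps of its class, computed alike, have a median of 35% for how far the two forming bonds have come at the saddle point, and eight of ten lie between 28% and 42%; here it is 33% on the mean: this step lies inside that span. Up to a reaction energy of -29.0 kcal/mol, their median, these steps make up the more downhill half, with saddle points at a median of 30%; the other half at 39%: in this class the bonds have come less far at the saddle points of the more downhill steps; this step is of the less downhill half. Beside two other classes computed alike, from the most downhill on, each with its median reaction energy and the median of how far the bonds have come at its saddle points: 45 steps of the kind an addition of a singlet carbene to an alkyne (a cyclopropene forms): -66.8 kcal/mol, 26%; this step's own class, 165 steps: -29.0 kcal/mol, 35%; 152 steps of the kind a [1,5]-sigmatropic shift of a silyl group around a cyclopentadiene ring: +1.4 kcal/mol, 51%. Of every 100 steps of this step's class 63 have the bond in C1-C9's place further along at the saddle point, 0 the one in O2-C3's place, and in 37 the two are level or no call can be made; in this step C1-C9 is the further along. Eight of ten or more of the steps of this step's class keep within 7 points of its median; allow for as much on a next step of the class; less far the more downhill that next step is.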